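Bonds to sort out in `c1cc([N:5]=[C:4]=[N:2]c2ccoc2)co1.C[C:3](=[O:8])[OH:10]>>C[C:3]([O:8]/[C:4]([NH:5]c1ccoc1)=[N:2]\c1ccoc1)=[O:10]`: N5-H10 forms, C4-O8 forms, O10-H10 breaks.

As drawn, from left to right, this step is an addition of a carboxylic acid to a carbodiimide over a ring of six, giving the O-acylisourea.

Reading the drawing: in `[C:4](=[N:5]c1ccoc1)=[N:2]c1ccoc1` the central carbon C4 is double-bonded to both N2 and N5, and each nitrogen carries a five-membered ring with one oxygen in it. In `C[C:3](=[O:8])[OH:10]`, O8 is the carbonyl oxygen on C3, and O10 is the hydroxyl oxygen that carries H10. So H10 moves from O10 to N5, and O8 attaches to C4. Worth remembering: the oxygen that takes the new bond to C4 is O8, and the oxygen that starts with H10 is O10. On the product side, `C[C:3](=[O:10])[O:8]/[C:4](=[N:2]\c1ccoc1)[NH:5]c1ccoc1`, O8-C3 drops to a single bond, C3-O10 rises to a double bond, and N5-C4 drops to a single bond. C4-N2 is drawn double on both sides.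

Open questions. How high is the saddle point above the two separated molecules? How far does that number move when the same geometries go to other levels? What does a continuum medium do to it? And where does the step end up?

One convention needs pinning down: barriers are counted from the separated molecules; unless something else is named they are given in electronic energy, in the gas phase, at ωB97M-V/def2-TZVP//B3LYP-D3(BJ)/def2-SVP. For the saddle point of this step, the calculation has a barrier of 9.3 kcal/mol in electronic energy above the separated molecules at ωB97M-V/def2-TZVP//B3LYP-D3(BJ)/def2-SVP in the gas phase.

Now keep the structures and change only the level. With the saddle point and the minima on both sides kept as optimised at B3LYP-D3(BJ)/def2-SVP, the barrier in electronic energy above the separated molecules in the gas phase comes to 2.3 kcal/mol at B3LYP-D3(BJ)/def2-SVP, 8.6 kcal/mol at B3LYP-D3(BJ)/def2-TZVP, 7.0 kcal/mol at M06-2X/6-31G(d), 11.1 kcal/mol at ωB97X-D/def2-TZVP and 9.3 kcal/mol at ωB97M-V/def2-TZVP.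

I'll note the shifts one at a time, each against the level the geometries came from. Going from B3LYP-D3(BJ)/def2-SVP to B3LYP-D3(BJ)/def2-TZVP//B3LYP-D3(BJ)/def2-SVP, in electronic energy in the gas phase, raises the barrier, counted from the separated molecules, by 6.3 kcal/mol. Next, going from B3LYP-D3(BJ)/def2-SVP to M06-2X/6-31G(d)//B3LYP-D3(BJ)/def2-SVP, in electronic energy in the gas phase, raises the barrier, counted from the separated molecules, by 4.7 kcal/mol. Finally, going from B3LYP-D3(BJ)/def2-SVP to ωB97X-D/def2-TZVP//B3LYP-D3(BJ)/def2-SVP, in electronic energy in the gas phase, raises the barrier, counted from the separated molecules, by 8.8 kcal/mol.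

The surrounding medium comes last, as a continuum: going from the gas phase to a conductor-like polarizable continuum model of acetonitrile at B3LYP-D3(BJ)/def2-SVP, in electronic energy, raises the barrier, counted from the separated molecules, by 4.8 kcal/mol, and going from the gas phase to the SMD (solvation model based on density) continuum model of acetonitrile at B3LYP-D3(BJ)/def2-SVP, in electronic energy, raises the barrier, counted from the separated molecules, by 5.4 kcal/mol. A second medium gets the same treatment: going from the gas phase to a conductor-like polarizable continuum model of toluene at B3LYP-D3(BJ)/def2-SVP, in electronic energy, raises the barrier, counted from the separated molecules, by 2.7 kcal/mol, and going from the gas phase to the SMD (solvation model based on density) continuum model of toluene at B3LYP-D3(BJ)/def2-SVP, in electronic energy, raises the barrier, counted from the separated molecules, by 3.6 kcal/mol.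

Now the end of the step. It shows a reaction energy in electronic energy between the minima at the two ends of the path at B3LYP-D3(BJ)/def2-SVP in the gas phase that comes to -6.6 kcal/mol. It also shows a reaction energy in electronic energy between the minima at the two ends of the path at ωB97M-V/def2-TZVP//B3LYP-D3(BJ)/def2-SVP in the gas phase that comes to -7.2 kcal/mol.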